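`CC(=O)[N-:7]/[N+:6](C)=[N:2]/C(F)(F)F.FC(F)(F)[C:3]#[CH:5]`

The ring of atoms in which the bonds change runs N7, N6, N2, C5, C3, five atoms in all, and the step as drawn is `CC(=O)[N-:7]/[N+:6](C)=[N:2]/C(F)(F)F.FC(F)(F)[C:3]#[CH:5]>>CC(=O)[N:7]1[N:6](C)[N:2](C(F)(F)F)[CH:5]=[C:3]1C(F)(F)F`. As drawn, from left to right, this step is a 1,3-dipolar cycloaddition of an azimine to an alkyne.

Notes for later, left side of the arrow. The three-nitrogen partner is `CC(=O)[N-:7]/[N+:6](C)=[N:2]/C(F)(F)F`, an open chain with N6 in the middle. N7, at one end, carries the formal negative charge and an acetyl group. N6 carries the formal positive charge and a methyl group. N2, at the other end, is double-bonded to N6 and bears a trifluoromethyl group. The second partner is `[CH:5]#[C:3]C(F)(F)F`, a terminal alkyne. Its triple bond joins C3, which bears a trifluoromethyl group, to C5, which bears the hydrogen.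

Right side of the arrow: one molecule, `CC(=O)[N:7]1[C:3](C(F)(F)F)=[CH:5][N:2](C(F)(F)F)[N:6]1C`, a five-membered ring with no formal charges. Two bonds form. N2-C5 is the new bond from the trifluoromethyl-bearing nitrogen to the hydrogen-bearing carbon. N7-C3 is the new bond from the acetyl-bearing nitrogen to the trifluoromethyl-bearing carbon. N2-N6 drops to a single bond, and C5-C3 drops to a double bond. Note the placement in the product: the two trifluoromethyl groups stand on N2 and C3, with C5 between them.

Geometries, harmonic frequencies and energies are all computed at B3LYP-D3(BJ)/def2-SVP in the gas phase; both reaction energies are differences between the separate, relaxed molecules of the two sides, product side less reactant side; throughout this class two molecules become one; 298.15 K, every species an ideal gas at 1 atm. In electronic energy the reaction energy is -69.0 kcal/mol, in free energy -51.3 kcal/mol: this step's correction comes to +17.7 kcal/mol. +14.6 kcal/mol is the entropy term by itself: two freely moving molecules have become one, which trades translation and rotation for vibration; the remaining +3.1 kcal/mol of the correction comes from zero-point energy and thermal enthalpy. For the 22,021 computed steps of whatever class in which two molecules become one, the largest with 28 non-hydrogen atoms, the median of the corrections is +18.1 kcal/mol and four in five fall between +16.1 kcal/mol and +19.7 kcal/mol; for a step whose class is not counted, that gives: electronic reaction energy plus 18.1 kcal/mol, margin 2.0 kcal/mol. That margin comes from the classes counted, most of them cycloadditions, and does not hold for every class: many steps that join two molecules add only about 15 kcal/mol. Among 413 counted steps of this class the median correction is +17.3 kcal/mol; +15.5 kcal/mol to +18.9 kcal/mol holds four in five; this step's own correction lies inside that range. To estimate the reaction energy in free energy of a further step of this class, add 17.3 kcal/mol to its electronic reaction energy and allow 1.8 kcal/mol, that range's farthest reach from its median; such a margin covers the correction alone and says nothing of how accurate either reaction energy is. For this step the coarser estimate is -50.9 kcal/mol, the computed value -51.3 kcal/mol: 0.4 kcal/mol away, inside the coarser rule's margin of 2.0 kcal/mol. The class's rule, worked likewise: -69.0 kcal/mol plus 17.3 kcal/mol gives -51.7 kcal/mol, 0.4 kcal/mol from the computed -51.3 kcal/mol, inside the class's margin of 1.8 kcal/mol; of the two rules neither lands nearer.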